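`CN(C)C(=O)[C@H:1]1[CH2:6][C:4](=O)[CH2:2]1`

Start at C1: you see a dimethylamide group on it, joined through its carbonyl carbon, and one hydrogen. Next door sit C2 and C6, each a methylene carbon with two hydrogens, and both are bonded to C4, the ketone carbon. Here is the reaction as drawn: `CN(C)C(=O)[C@H:1]1[CH2:6][C:4](=O)[CH2:2]1>>CN(C)C(=O)[CH:1]=[CH2:2].O=[C:4]=[CH2:6]`. As drawn, from left to right, this step is a [2+2] cycloreversion of a cyclobutanone to a ketene and an alkene.

What stands on the left? You have one molecule, a ring of four carbons with a ketone carbonyl at C4 and the amide side chain at C1. What stands on the right? You have two separate molecules. One is the alkene, made of C1 and C2, and it carries the dimethylamide group at its C1 end and a bare methylene end at C2. The other is ketene, made of C4 and C6, with its oxygen on C4.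

Which bonds are gone? C6-C1 breaks, and C2-C4 breaks, and these are opposite sides of the ring. What is new on the product side? C1-C2 rises to a double bond. C6-C4 rises to a double bond as well, and C4 ends up with two double bonds, one to oxygen and one to C6.

The comparison is of electronic energies in the gas phase; each reaction energy is taken between the separate, relaxed molecules of the two sides; both levels are run on one set of geometries, from B3LYP-D3(BJ)/def2-SVP. At M06-2X/def2-TZVP this step's reaction energy is 25.9 kcal/mol; at ωB97M-V/def2-TZVP it is 28.1 kcal/mol; the shift is +2.2 kcal/mol. For this class (53 counted steps), the median shift is +2.3 kcal/mol, with eight of ten between +2.0 kcal/mol and +2.7 kcal/mol; this step, one of those counted, lies inside that span. With a further step of this class in hand, the class's rule gives that step's reaction energy at ωB97M-V/def2-TZVP as the one at M06-2X/def2-TZVP plus 2.3 kcal/mol; 0.4 kcal/mol is the margin, as far as that span reaches from the median; what the margin covers is the shift's spread among the counted steps, not the error of either level. Applied to this step, the rule turns 25.9 kcal/mol into 28.2 kcal/mol (plus 2.3 kcal/mol); at ωB97M-V/def2-TZVP the calculation gives 28.1 kcal/mol; the two values lie 0.1 kcal/mol apart, inside the margin.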